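`c1cncc(/[CH:9]=[CH:6]/[CH:3]=[CH:8]\[CH:1]=[CH2:7])c1`

I start with the bonds. C7-C9 forms. That is the one new bond, and none breaks. C7 is the methylene end of the chain in `c1cncc(/[CH:9]=[CH:6]/[CH:3]=[CH:8]\[CH:1]=[CH2:7])c1`, and C9 is the carbon that carries the pyridyl ring. Between them lie C1, C8, C3 and C6, so joining the two ends closes a six-membered carbocycle, `c1cncc([C@@H:9]2[CH2:7][CH:1]=[CH:8][CH:3]=[CH:6]2)c1`.

Now the double bonds. C7-C1 drops to a single bond. C8-C3 drops to a single bond. C6-C9 drops to a single bond. In exchange, C1-C8 rises to a double bond, and C3-C6 rises to a double bond. Three double bonds in the chain become two in the new cycle plus the new bond. The pyridyl group is drawn the same on both sides. I leave it alone.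

I need an energy, and with it a convention. I fix it now: what follows is electronic energy at B3LYP-D3(BJ)/def2-SVP in the gas phase wherever nothing else is named, with each barrier counted from the reactant at its lowest located minimum. The saddle point and the minima on both sides were optimised at that level, and every other level is a single point on those structures.

My questions are these. How high is the barrier at the geometry's own level? What does each other level make of it? By how much does each differ from the starting value?

I take the geometry's own level as the start. For the ring closure the calculation finds a 28.1 kcal/mol barrier in electronic energy above the reactant at its lowest located minimum at B3LYP-D3(BJ)/def2-SVP in the gas phase.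

Next I take away the dispersion term. Computed this way, the step has a 31.2 kcal/mol barrier in electronic energy above the reactant at its lowest located minimum at B3LYP/def2-SVP//B3LYP-D3(BJ)/def2-SVP in the gas phase.

On to the next name. Here the step shows a 30.0 kcal/mol barrier in electronic energy above the reactant at its lowest located minimum at M06-2X/def2-TZVP//B3LYP-D3(BJ)/def2-SVP in the gas phase.

Then the next, in two basis sets. With the first basis set I get a 26.7 kcal/mol barrier in electronic energy above the reactant at its lowest located minimum at PBE0-D3(BJ)/def2-SVP//B3LYP-D3(BJ)/def2-SVP in the gas phase. With the second comes a 27.2 kcal/mol barrier in electronic energy above the reactant at its lowest located minimum at PBE0-D3(BJ)/def2-TZVP//B3LYP-D3(BJ)/def2-SVP in the gas phase.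

One level remains. It yields a 28.8 kcal/mol barrier in electronic energy above the reactant at its lowest located minimum at ωB97X-D/def2-SVP//B3LYP-D3(BJ)/def2-SVP in the gas phase.

Now the shifts, in the same order. On the dispersion term: at B3LYP-D3(BJ)/def2-SVP, in electronic energy, the D3(BJ) dispersion term lowers the barrier, counted from the reactant at its lowest located minimum, by 3.1 kcal/mol. Next, set against B3LYP-D3(BJ)/def2-SVP, M06-2X/def2-TZVP//B3LYP-D3(BJ)/def2-SVP raises the barrier, counted from the reactant at its lowest located minimum, by 1.9 kcal/mol, both in electronic energy in the gas phase. Then, set against B3LYP-D3(BJ)/def2-SVP, PBE0-D3(BJ)/def2-SVP//B3LYP-D3(BJ)/def2-SVP lowers the barrier, counted from the reactant at its lowest located minimum, by 1.4 kcal/mol, both in electronic energy in the gas phase. With the other basis set, set against B3LYP-D3(BJ)/def2-SVP, PBE0-D3(BJ)/def2-TZVP//B3LYP-D3(BJ)/def2-SVP moves the barrier, counted from the reactant at its lowest located minimum, by 0.9 kcal/mol, which counts as about the same, both in electronic energy in the gas phase. And to finish, set against B3LYP-D3(BJ)/def2-SVP, ωB97X-D/def2-SVP//B3LYP-D3(BJ)/def2-SVP moves the barrier, counted from the reactant at its lowest located minimum, by 0.7 kcal/mol, which counts as about the same, both in electronic energy in the gas phase.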